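The bonds at stake carry their atom labels in the reaction as drawn, `O=[C:5]1[CH2:1][C@@:2](c2ccccn2)(C(F)(F)F)[O:7]1>>O=[C:5]=[CH2:1].FC(F)(F)[C:2](c1ccccn1)=[O:7]`. The step drawn here, read from left to right, is a [2+2] cycloreversion of a beta-lactone to a ketene and a carbonyl compound. Two bonds break, C1-C2 and O7-C5. In the reactant `O=[C:5]1[CH2:1][C@@:2](c2ccccn2)(C(F)(F)F)[O:7]1`, these bonds belong to a four-membered ring: C5, the carbonyl carbon, is bonded to C1 and to the ring oxygen O7; C1 is a methylene carbon that links C5 to C2; and O7 closes the ring through its bond to C2. C2 bears two substituents outside the ring: a trifluoromethyl group and a pyridine ring attached through the carbon next to its nitrogen. With C1 and O7 as its other neighbours, C2 has four different substituents and is the stereocentre of the reactant, drawn as one enantiomer. Breaking C1-C2 and O7-C5 divides the ring atoms into two pairs, C1 with C5 and C2 with O7. The pair C1 and C5 makes up the ketene `[CH2:1]=[C:5]=O`, in which C1-C5 rises to a double bond and C1 is a terminal methylene carbon. The pair C2 and O7 belongs to the carbonyl compound `[O:7]=[C:2](c1ccccn1)C(F)(F)F`, in which C2-O7 rises to a double bond, and C2, with three neighbours, is no stereocentre. Barriers are told in electronic energy, at B3LYP-D3(BJ)/def2-SVP; a barrier is counted from the reactant at its lowest located minimum; nothing was optimised in a solvent model: the gas-phase geometries are kept, and the energy in such a model is computed on them as they are. This step has a barrier of 55.3 kcal/mol in a conductor-like polarizable continuum model of acetonitrile and one of 55.8 kcal/mol in the SMD (solvation model based on density) continuum model of acetonitrile: the change of model shifts the barrier by +0.5 kcal/mol. Taking the 167 counted steps of the class together, the shift of the barrier has +0.5 kcal/mol as its median and +0.3 kcal/mol to +0.8 kcal/mol as the span of eight in ten; this step is one of the counted; it lies within that span. For a further step that belongs to this class, its barrier in the conductor-like model of acetonitrile plus 0.5 kcal/mol stands for the one in the SMD model of acetonitrile, plus or minus 0.3 kcal/mol, the farthest that the span runs from its median; the margin takes up the spread of the shift: how near a continuum model comes to a real solvent is another matter; with 0.3 kcal/mol of margin on 0.5 kcal/mol, eight cases of ten share the sign of the shift, while its size runs from +0.3 kcal/mol to +0.8 kcal/mol. Put to this step, the rule gives 55.3 kcal/mol plus 0.5 kcal/mol, or 55.8 kcal/mol: to the tenth the barrier computed in the SMD model of acetonitrile; without the 0.5 kcal/mol of the rule the gap is 0.5 kcal/mol.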